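`C[C:4](c1ccccc1)=[N+:3]=[N-:7].[CH:5]#[CH:2]>>C[C@:4]1(c2ccccc2)[N:3]=[N:7][CH:2]=[CH:5]1`

`COC(=O)[C:4](C)=[N+:3]=[N-:7].[CH:5]#[CH:2]>>COC(=O)[C@:4]1(C)[N:3]=[N:7][CH:2]=[CH:5]1`

Each of the two reactions drawn here, read from left to right, is a 1,3-dipolar cycloaddition of a diazo compound to an alkyne.

Both the phenyl member and the methoxycarbonyl member use one alkyne, the two-carbon molecule whose triple bond is C5-C2, with one hydrogen on each carbon. They also share the diazo unit: C4 is doubly bonded to N3, which bears the positive formal charge and is doubly bonded to the terminal N7, which bears the negative one. A methyl group stands on C4 in each. In each reaction two bonds form, C4-C5 and N7-C2, joining the two ends of the alkyne to the two ends of the diazo unit. No bond is drawn as breaking. C4-N3 drops to a single bond, and C5-C2 drops from a triple to a double bond. The one change is the second group on C4: a phenyl ring in the phenyl member, and an ester group joined through its carbonyl carbon in the methoxycarbonyl member. That group sits directly on C4, an atom that gains a bond. Each product is a ring of five atoms, C4, N3, N7, C2 and C5, with a double bond N3-N7 and a double bond C5-C2; C4 carries the methyl group and the varied group besides its two ring bonds.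

Electronic energy and the level B3LYP-D3(BJ)/def2-SVP apply to every barrier here; either member's barrier starts from the separated molecules; no lower barrier is named where the two lie within 1.0 kcal/mol; each structure is the one optimised in the gas phase, with the solvent model added by a single-point calculation.

In the gas phase the calculation gives 11.6 kcal/mol for the phenyl member and 13.3 kcal/mol for the methoxycarbonyl member, a gap of 1.7 kcal/mol with the phenyl member as the lower.

In a conductor-like polarizable continuum model of acetonitrile, the phenyl member has a barrier of 13.1 kcal/mol and the methoxycarbonyl member one of 15.1 kcal/mol; between the two lies a gap of 2.0 kcal/mol, the phenyl member being the lower.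

The barriers move by +1.5 kcal/mol for the phenyl member and by +1.8 kcal/mol for the methoxycarbonyl member between the gas phase and the conductor-like model of acetonitrile; taken as the methoxycarbonyl member's barrier less the phenyl member's, the gap is +1.7 kcal/mol in the gas phase and +2.0 kcal/mol in the conductor-like model of acetonitrile, a move of 0.3 kcal/mol.

Over 326 counted pairs, made of 312 reactions of this class, a gap moves by 0.6 kcal/mol in the median where a barrier moves by 1.5 kcal/mol (sizes alone), and by 1.4 kcal/mol or less in eight pairs of ten; the order that is called in the gas phase, in 225 pairs, stands in the conductor-like model of acetonitrile in 203, is turned round in 1 and is too close to call in 21; this pair is one of those counted.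

With a further pair of the class in view, what the gap is in the gas phase serves as the estimate in the conductor-like model of acetonitrile, and eight of ten stay within 1.4 kcal/mol of that; a single barrier is another matter: its median move, 1.5 kcal/mol, is at least twice the gap's, 0.6 kcal/mol; how true the continuum model is lies outside these numbers.

Here the gap moves by 0.3 kcal/mol, which is within the allowance of 1.4 kcal/mol; the order of the two holds, with the phenyl member the lower in the gas phase as in the conductor-like model of acetonitrile.

How often such an estimate holds was counted on some computed cases of the class; for further cases it may hold less often.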